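Notes to self on one saddle point and the several numbers quoted for it. The step as drawn: `Fc1cc(F)cc([C:2]#[N+:5][N-:8][C:7](C2CC2)=[O:6])c1>>Fc1cc(F)cc(-[c:2]2[o:6][c:7](C3CC3)[n:8][n:5]2)c1`. Reading the left side atom by atom: C2 carries the phenyl ring with its two fluorines and is triple-bonded to N5, which bears the formal positive charge. N5 is bonded to N8, which bears the formal negative charge. N8 is bonded to C7, and C7 holds the cyclopropyl group and a double bond to O6. So the carbonyl oxygen O6 and the nitrile carbon C2 are the two ends of a five-atom chain, and the drawing joins them. The product's new ring has five members: two carbons, two nitrogens and one oxygen. C2-O6 is the one new bond. With the ring drawn in localised bonds, C2-N5 drops to a double bond, C7-O6 drops to a single bond and N8-C7 rises to a double bond. As drawn, from left to right, this step is a ring closure of an N-acyl nitrile imine to a 1,3,4-oxadiazole.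

What is open? How high is the climb from the open chain to the saddle point? How much does that quoted height move when the method around the same geometries is changed? And where does the step end in energy?

Energies need a convention before anything else. Here, the level is ωB97M-V/def2-TZVP//B3LYP-D3(BJ)/def2-SVP in the gas phase, the energies are given in electronic energy and a barrier is counted from the reactant at its lowest located minimum, unless something else is named. The ring closure has a barrier that comes to 5.7 kcal/mol in electronic energy above the reactant at its lowest located minimum at ωB97M-V/def2-TZVP//B3LYP-D3(BJ)/def2-SVP in the gas phase.

That is one quoted height among several for the same saddle point. Side by side, the barrier in electronic energy above the reactant at its lowest located minimum in the gas phase, always with the saddle point and the minima on both sides as optimised at B3LYP-D3(BJ)/def2-SVP, comes to 7.0 kcal/mol at B3LYP-D3(BJ)/def2-SVP, 7.1 kcal/mol at B3LYP-D3(BJ)/def2-TZVP, 8.3 kcal/mol at M06-2X/6-311+G(d,p), 7.4 kcal/mol at ωB97X-D/def2-SVP and 5.7 kcal/mol at ωB97M-V/def2-TZVP.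

Now each one against the level that produced the geometries. Keeping the functional, in electronic energy in the gas phase, the change from B3LYP-D3(BJ)/def2-SVP to B3LYP-D3(BJ)/def2-TZVP//B3LYP-D3(BJ)/def2-SVP moves the barrier, counted from the reactant at its lowest located minimum, by 0.1 kcal/mol: the two values count as about the same. A second comparison: in electronic energy in the gas phase, the change from B3LYP-D3(BJ)/def2-SVP to M06-2X/6-311+G(d,p)//B3LYP-D3(BJ)/def2-SVP raises the barrier, counted from the reactant at its lowest located minimum, by 1.3 kcal/mol. A third: in electronic energy in the gas phase, the change from B3LYP-D3(BJ)/def2-SVP to ωB97X-D/def2-SVP//B3LYP-D3(BJ)/def2-SVP moves the barrier, counted from the reactant at its lowest located minimum, by 0.4 kcal/mol: the two values count as about the same.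

What does a continuum do to the number? With the conductor-like model, at B3LYP-D3(BJ)/def2-SVP, in electronic energy, a conductor-like polarizable continuum model of acetonitrile in place of the gas phase raises the barrier, counted from the reactant at its lowest located minimum, by 1.9 kcal/mol. Keeping the same solvent and changing the model, at B3LYP-D3(BJ)/def2-SVP, in electronic energy, the SMD (solvation model based on density) continuum model of acetonitrile in place of the gas phase raises the barrier, counted from the reactant at its lowest located minimum, by 1.9 kcal/mol. Changing the solvent as well, at B3LYP-D3(BJ)/def2-SVP, in electronic energy, the SMD (solvation model based on density) continuum model of toluene in place of the gas phase raises the barrier, counted from the reactant at its lowest located minimum, by 1.3 kcal/mol.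

Last question: where does the step lead? The ring closure has a reaction energy that comes to -32.6 kcal/mol in electronic energy between the minima at the two ends of the path at B3LYP-D3(BJ)/def2-SVP in the gas phase. It also has a reaction energy that comes to -42.1 kcal/mol in electronic energy between the minima at the two ends of the path at ωB97M-V/def2-TZVP//B3LYP-D3(BJ)/def2-SVP in the gas phase.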